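As drawn, the diene `[CH2:1]=[CH:8]/[CH:6]=[CH:3]\Cl` carries a chlorine atom on C3, one of its two terminal carbons, while the other terminus, C1, is an unsubstituted methylene end. In the quinone `O=C1C=CC(=O)[C:2](Br)=[CH:9]1` the reacting double bond is C2-C9. C2 bears the bromine atom, C9 bears a hydrogen atom, and each of the two is joined to a carbonyl carbon of the ring. The whole change is `Cl/[CH:3]=[CH:6]\[CH:8]=[CH2:1].O=C1C=CC(=O)[CH:9]=[C:2]1Br>>O=C1C=CC(=O)[C@H:9]2[C@H:3](Cl)[CH:6]=[CH:8][CH2:1][C@@:2]12Br`. C1-C2 forms and C3-C9 forms, so a new six-membered ring is fused to the quinone ring. In the drawn product C8-C6 rises to a double bond, whereas C1-C8 drops to a single bond, as do C6-C3 and C2-C9.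

From the structures alone, the forecaster reasoned that the two carbonyl groups beside the reacting double bond would bring the frontier orbitals of the partners close in energy. It reasoned that the halogen atoms at the reacting carbons and the loss of the diene's conjugation would add to the cost, and it expected a barrier below that of an unsubstituted pair. For the reaction energy, the forecaster argued that trading two pi bonds for two sigma bonds should release much energy, and that the quaternary carbon should take some of it back.

A convention comes before any energy: unless something else is named, an energy here is an electronic energy at ωB97M-V/def2-TZVP on geometries from B3LYP-D3(BJ)/def2-SVP in the gas phase, and a barrier is counted from the separated molecules. For this endo saddle point, in which the reacting atoms form a ring of six, the calculation finds a barrier in electronic energy above the separated molecules at ωB97M-V/def2-TZVP//B3LYP-D3(BJ)/def2-SVP in the gas phase that comes to 20.8 kcal/mol. The blind forecast of 15.0 kcal/mol for the barrier in electronic energy above the separated molecules at ωB97M-V/def2-TZVP//B3LYP-D3(BJ)/def2-SVP in the gas phase came out 5.8 kcal/mol too low. On the energy of the whole step, the blind forecast of -32.0 kcal/mol for the reaction energy in electronic energy between the separate, relaxed molecules of the two sides at ωB97M-V/def2-TZVP//B3LYP-D3(BJ)/def2-SVP in the gas phase came out 12.1 kcal/mol too high.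

The starting point of the count is the next matter. With the two partners already in contact, the same saddle point has a barrier in electronic energy above the complex of the two partners at ωB97M-V/def2-TZVP//B3LYP-D3(BJ)/def2-SVP in the gas phase that comes to 24.6 kcal/mol. For the geometry's own level, counted from the complex of the two partners the barrier in electronic energy at B3LYP-D3(BJ)/def2-SVP in the gas phase is 6.8 kcal/mol higher than counted from the separated molecules. One caution: in a basis of this size each partner borrows the other's basis functions once the two are close, which lowers the complex and the transition state by a few kcal/mol against the separated molecules (basis-set superposition).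

The geometries can be kept while the level is exchanged: the barrier in electronic energy above the separated molecules in the gas phase, always with the saddle point and the minima on both sides as optimised at B3LYP-D3(BJ)/def2-SVP, comes to 13.6 kcal/mol at B3LYP-D3(BJ)/def2-SVP, 17.4 kcal/mol at M06-2X/6-31G(d), 19.2 kcal/mol at ωB97X-D/def2-SVP, 24.0 kcal/mol at ωB97X-D/def2-TZVP and 20.8 kcal/mol at ωB97M-V/def2-TZVP. Set against the geometry's own level, in electronic energy in the gas phase, the change from B3LYP-D3(BJ)/def2-SVP to ωB97X-D/def2-TZVP//B3LYP-D3(BJ)/def2-SVP raises the barrier, counted from the separated molecules, by 10.4 kcal/mol.

The medium comes last. Going from the gas phase to the SMD (solvation model based on density) continuum model of toluene at B3LYP-D3(BJ)/def2-SVP, in electronic energy, moves the barrier, counted from the separated molecules, by 0.8 kcal/mol, which counts as about the same. For the other solvent, going from the gas phase to the SMD (solvation model based on density) continuum model of acetonitrile at B3LYP-D3(BJ)/def2-SVP, in electronic energy, moves the barrier, counted from the separated molecules, by 0.0 kcal/mol, which counts as about the same.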